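`C1CCC([SiH2:6][CH2:8][C:2]#[N:5])C1`

I begin on the left of the drawing. Si6 carries two hydrogens and a cyclopentyl ring. Its remaining bond goes to the methylene carbon C8. C8 carries the cyano group, with C2 triple-bonded to N5. I write the whole step down: `C1CCC([SiH2:6][CH2:8][C:2]#[N:5])C1>>C1CCC([SiH2:6][N:5]=[C:2]=[CH2:8])C1`. Si6-C8 breaks. Si6-N5 forms. C8-C2 rises to a double bond. C2-N5 is drawn triple on the left and double on the right.

As drawn, from left to right, this step is a 1,3 shift of silicon from carbon to nitrogen in alpha-silyl nitriles.

What should it cost? The forecaster pictured a tight cyclic transition state through silicon, C8, C2 and N5. It reasoned that silicon could accept extra coordination there. The angle at C2 would have to bend away from linearity. The silicon-carbon bond would have to stretch for the nitrogen lone pair to reach silicon. For the two ends of the path, the forecaster argued that the new silicon-nitrogen bond should be the stronger of the two silicon bonds. It reasoned that the carbon-nitrogen triple bond would be exceptionally stable. It concluded that the step would lie uphill.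

Now I need a number. Unless something else is named, barriers are counted from the minimum at the reactant end of the path and given in electronic energy, in the gas phase, at ωB97M-V/def2-TZVP//B3LYP-D3(BJ)/def2-SVP. I take the climb in its barest form, and the calculation gives a barrier that comes to 51.2 kcal/mol in electronic energy above the minimum at the reactant end of the path at ωB97M-V/def2-TZVP//B3LYP-D3(BJ)/def2-SVP in the gas phase. The blind forecast of 38.0 kcal/mol for the barrier in electronic energy above the minimum at the reactant end of the path at ωB97M-V/def2-TZVP//B3LYP-D3(BJ)/def2-SVP in the gas phase turned out 13.2 kcal/mol too low.

I go through the kinds of energy one at a time. Zero-point energy comes in, and I write down a barrier that comes to 49.8 kcal/mol in electronic energy with zero-point energy above the minimum at the reactant end of the path at ωB97M-V/def2-TZVP//B3LYP-D3(BJ)/def2-SVP in the gas phase. The barrier, counted from the minimum at the reactant end of the path, falls by 1.4 kcal/mol when electronic energy with zero-point energy takes the place of electronic energy at B3LYP-D3(BJ)/def2-SVP in the gas phase. Enthalpy is my next stop, and it leaves me with a barrier that comes to 49.6 kcal/mol in enthalpy above the minimum at the reactant end of the path at ωB97M-V/def2-TZVP//B3LYP-D3(BJ)/def2-SVP in the gas phase. The barrier, counted from the minimum at the reactant end of the path, falls by 1.6 kcal/mol when enthalpy takes the place of electronic energy at B3LYP-D3(BJ)/def2-SVP in the gas phase. Then I turn to free energy, where I have a barrier that comes to 50.5 kcal/mol in free energy (harmonic, 1 atm) above the minimum at the reactant end of the path at ωB97M-V/def2-TZVP//B3LYP-D3(BJ)/def2-SVP in the gas phase. The barrier, counted from the minimum at the reactant end of the path, moves by 0.7 kcal/mol when free energy (harmonic, 1 atm) takes the place of electronic energy at B3LYP-D3(BJ)/def2-SVP in the gas phase: the two values count as about the same.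

One more choice concerns the soft vibrations. The treatment of low modes after Grimme places each vibration's entropy between that of a harmonic oscillator and that of a free rotor, the softer the vibration the closer to the rotor, while zero-point energy and enthalpy stay harmonic. With that treatment I reach a barrier that comes to 50.3 kcal/mol in free energy (low modes after Grimme, 1 atm) above the minimum at the reactant end of the path at ωB97M-V/def2-TZVP//B3LYP-D3(BJ)/def2-SVP in the gas phase. The barrier, counted from the minimum at the reactant end of the path, moves by 0.9 kcal/mol when free energy (low modes after Grimme, 1 atm) takes the place of electronic energy at B3LYP-D3(BJ)/def2-SVP in the gas phase: the two values count as about the same.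

I change the standard state next. The harmonic treatment now gives a barrier that comes to 50.5 kcal/mol in free energy (harmonic, 1 M) above the minimum at the reactant end of the path at ωB97M-V/def2-TZVP//B3LYP-D3(BJ)/def2-SVP in the gas phase. The low-mode treatment gives a barrier that comes to 50.3 kcal/mol in free energy (low modes after Grimme, 1 M) above the minimum at the reactant end of the path at ωB97M-V/def2-TZVP//B3LYP-D3(BJ)/def2-SVP in the gas phase.

Where does the step lead? The path ends with a reaction energy of 7.4 kcal/mol in electronic energy between the minima at the two ends of the path at B3LYP-D3(BJ)/def2-SVP in the gas phase. The calculation also reports a reaction energy of 8.9 kcal/mol in electronic energy between the minima at the two ends of the path at ωB97M-V/def2-TZVP//B3LYP-D3(BJ)/def2-SVP in the gas phase. The blind forecast of 5.0 kcal/mol for the reaction energy in electronic energy between the minima at the two ends of the path at ωB97M-V/def2-TZVP//B3LYP-D3(BJ)/def2-SVP in the gas phase turned out 3.9 kcal/mol too low.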